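The forecaster had only the drawn molecules, the two bonds that change, the method and the medium in front of it, and none of the computed values. The drawing is simple enough. An oxygen anion on a tertiary carbon that carries three methyl groups meets a methyl group bonded to bromine: `CC(C)(C)[O-:2].[CH3:7][Br:8]>>CC(C)(C)[O:2][CH3:7].[Br-:8]`. To fix the names, partner A is `CC(C)(C)[O-:2]`, which bears O2, and partner B is `[CH3:7][Br:8]`, which bears C7 and Br8. O2-C7 forms, C7-Br8 breaks, and the products are the ether `COC(C)(C)C` and the free anion `[Br-]`.

From these structures the forecaster reasoned toward a barrier. It thought that the methyl carbon, with no branching, should be the best possible place for such an attack. It reasoned that the bromine should leave readily, with its charge well carried by the polar medium. Against that, the forecaster argued that the three methyl groups around the oxygen would make the approach somewhat costly. It also reasoned that the medium should hold the concentrated charge of the anion better than the spread-out charge at the saddle point, and that this would push the barrier up. Counting from a complex with the oxygen already at the back of the methyl group, the forecaster expected a barrier of middling height.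

On the geometry, the forecaster reasoned that the step should release much energy, since a carbon-oxygen bond would replace a weaker carbon-bromine bond and the bromide would be well looked after by the medium. It concluded that the transition state should therefore come early. The bond to bromine was expected to be stretched only somewhat beyond its normal length, while the new bond to oxygen should still be long compared with a finished single bond.

Now to the calculation, geometry before energy. In the optimised structures the path runs in one stage. The starting point on the bromine side is C7-Br8 measuring 1.97 Å at the reactant end of the path, and the finished ether has O2-C7 measuring 1.41 Å at the product end of the path. At the saddle point the optimised structure has O2-C7 measuring 2.33 Å at the transition state. On that distance, the forecast of 2.05 Å for O2-C7 is 0.28 Å shorter than the calculated value. The leaving-group side shows C7-Br8 measuring 2.23 Å. The forecast of 2.35 Å for C7-Br8 is 0.12 Å longer than the calculated value and counts as a hit.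

Lengths alone do not say how much bonding there is, and for that a convention is needed: bond orders are Wiberg bond orders in the IAO basis and charges are IAO charges, at B3LYP-D3(BJ)/ma-def2-SVP (with p functions on hydrogen). The two contacts come out with an O2-C7 bond order of 0.24 at the transition state and a C7-Br8 bond order of 0.68. Put as progress, on average the two forming and breaking bonds stand at 27% of their change in bond order. As for where the saddle point lies along the path, the blind forecast that the transition state would be early holds: this is an early transition state.

The charges tell where the electrons have gone by then. The oxygen goes from a charge of -1.02 e on O2 at the reactant end of the path to a charge of -0.87 e on O2 at the transition state. The bromine goes from a charge of -0.12 e on Br8 at the reactant end of the path to a charge of -0.45 e on Br8 at the transition state. Counted over whole molecules, partner A has given up 0.20 e of charge at the transition state.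

That leaves the energies, and their convention comes with them: barriers are counted from the complex of the two partners; the geometries were optimised in that medium too; unless something else is named they are given in electronic energy, in a conductor-like polarizable continuum model of acetonitrile, at ωB97M-V/def2-TZVP//B3LYP-D3(BJ)/ma-def2-SVP (with p functions on hydrogen). Looking at what each molecule pays to reach its saddle-point shape, the electronic distortion energy of partner B at B3LYP-D3(BJ)/ma-def2-SVP (with p functions on hydrogen) in a conductor-like polarizable continuum model of acetonitrile, 8.2 kcal/mol, is larger than that of partner A, 0.1 kcal/mol. From end to end the computed path has a reaction energy in electronic energy between the minima at the two ends of the path at ωB97M-V/def2-TZVP//B3LYP-D3(BJ)/ma-def2-SVP (with p functions on hydrogen) in a conductor-like polarizable continuum model of acetonitrile that comes to -52.5 kcal/mol. The climb itself comes out as a 6.8 kcal/mol barrier in electronic energy above the complex of the two partners at ωB97M-V/def2-TZVP//B3LYP-D3(BJ)/ma-def2-SVP (with p functions on hydrogen) in a conductor-like polarizable continuum model of acetonitrile. Set against this value, the blind forecast of 17.0 kcal/mol for the barrier in electronic energy above the complex of the two partners at ωB97M-V/def2-TZVP//B3LYP-D3(BJ)/ma-def2-SVP (with p functions on hydrogen) in a conductor-like polarizable continuum model of acetonitrile lies 10.2 kcal/mol over the calculated value.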